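I begin with what is drawn: `COc1ccc(S(=O)(=O)NC[C@@H](/C=C/c2ccccc2)[OH:1])cc1.CN(C)c1cc[n+:9]([C:8](C)=O)cc1.CC(C)C(=O)[O-:6]>>COc1ccc(S(=O)(=O)NC[C@@H](/C=C/c2ccccc2)[O:1][C:8](C)=O)cc1.CC(C)C(=O)[OH:6].CN(C)c1cc[n:9]cc1`. O1 is the hydroxyl oxygen of the substrate, and H1 sits on it. The carbon bearing O1 also carries a styryl group and a methylene. That methylene is bonded to the sulfonamide nitrogen, and the sulfur bears a methoxyphenyl ring. C8 is the carbonyl carbon of an acetyl group, and it is bonded to the ring nitrogen N9. N9 bears the formal positive charge. A dimethylamino group sits on the ring opposite N9. O6 is an oxygen of the isobutyrate and bears the formal negative charge.

Which bonds have to change? O1-C8 forms. H1-O6 forms. C8-N9 breaks. O1-H1 breaks. The step is an acyl transfer from an acyl pyridinium ion to an alcohol, with a carboxylate taking the proton.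

The forecaster had the drawings, the changing bonds, the method and the questions, but no number. The forecaster reasoned that the pyridinium would be a very good acylating agent. It thought the dimethylamino group would temper that. The forecaster expected a tight ion pair in the gas phase, strongly stabilised by electrostatics. It reasoned that reaching the transition state would require reorganising these partners. It expected the secondary alcohol to add a moderate cost. The forecaster inferred one figure for the barrier from these points. The forecaster reasoned that O1 would turn acidic once bonded to the cationic acyl carbon. It expected the proton to sit largely on O6 at the saddle point. It thought C8 would be only partly pyramidalized, so O1-C8 should be substantially formed and long.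

Now I look at the transition state. I read 2.03 Å for O1-C8 and 1.16 Å for H1-O6 and 1.52 Å for C8-N9 and 1.26 Å for O1-H1 in the transition structure. Take O1-C8 by itself. The guess of 1.70 Å for O1-C8 ended up 0.33 Å too short. Now the proton's new partner: the guess of 1.12 Å for H1-O6 was 0.04 Å too short.

I need the two sides for comparison. The reactant has C8-N9 of length 1.47 Å at the reactant end of the path and O1-H1 at 0.99 Å at the path's start. The product has O1-C8 of length 1.37 Å at the path's product end and H1-O6 at 0.98 Å in the path's last minimum.

And the bond orders? The bond orders are Wiberg's, by GFN2-xTB. On the forming side I find O1-C8 with a bond order of 0.27 at the saddle point and H1-O6 with a bond order of 0.49. On the breaking side I find C8-N9 with a bond order of 0.84 and O1-H1 with a bond order of 0.33.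

How high is the step? Behind both geometries and energies stands OrbMol v2 (a neural network potential). The potential imitates ωB97M-V with def2-TZVPD. Each electronic energy carries a correction from a small network taught on related steps at the potential's target DFT level. Gas-phase electronic energy is meant, measured from the minimum at the start of the path; at the reactant end the molecules lie together as a single complex. The calculation shows a barrier that comes to 7.8 kcal/mol. The blind forecast of 12.0 kcal/mol for the barrier turned out 4.2 kcal/mol too high. For the whole step I get a reaction energy that comes to -14.3 kcal/mol, between the two end minima, where the products stay together as one complex. A single arrangement and conformer of the partners was followed, and a lower one is not ruled out. Zero-point energy is missing from the electronic energies, while a hydrogen moves in this step. The path ends with the pyridine off the carbon, and a shallow adduct in between cannot be ruled out at the reference level.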